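`O=[C:2]=[C:8](C1OCCO1)/[CH:9]=[CH:7]\[CH:6]=[CH2:5]`

Reading the drawing: a five-membered ring with two oxygens hangs on C8, right next to the ketene carbon C2, and C5, at the other end of the chain, is a methylene end. The step as drawn: `O=[C:2]=[C:8](C1OCCO1)/[CH:9]=[CH:7]\[CH:6]=[CH2:5]>>O=[C:2]1[CH2:5][CH:6]=[CH:7][CH:9]=[C:8]1C1OCCO1`. The step drawn here, read from left to right, is a six-electron ring closure of a dienylketene to a cyclohexa-2,4-dienone. Left side, `[CH2:5]=[CH:6]/[CH:7]=[CH:9]\[C:8](=[C:2]=O)C1OCCO1`: one open-chain molecule, a ketene whose carbon C8 also starts the diene. The chain runs from C8 through C9, C7 and C6 to C5, and the C9-C7 double bond is drawn cis, with C8 and C6 on the same side of it. Right side, `O=[C:2]1[CH2:5][CH:6]=[CH:7][CH:9]=[C:8]1C1OCCO1`: again one molecule, now a six-membered ring of C2, C5, C6, C7, C9 and C8, with C2 as the ring's carbonyl carbon and C5 as its methylene carbon. The one new sigma bond is C2-C5, joining the ketene carbon to the methylene end. Nothing breaks as drawn; the remaining changes are among double and single bonds. C2-C8 drops to a single bond, C9-C7 drops to a single bond, and C6-C5 drops to a single bond. C8-C9 rises to a double bond, and C7-C6 rises to a double bond. In this class one molecule becomes another; everything here is at B3LYP-D3(BJ)/def2-SVP in the gas phase, the geometries and harmonic frequencies too; the two reaction energies told here are taken between the reactant and the product, each at its lowest located minimum, as the product side's energy less the reactant side's. The correction of this step is +1.8 kcal/mol: its reaction energy is -26.6 kcal/mol in electronic energy and -24.8 kcal/mol with zero-point energy. Zero-point energy is what vibrations hold even at absolute zero; no molecule is gained or lost here, so the correction reflects stiffer or softer vibrations, not more or fewer of them. Class aside, over 14,077 computed steps in which one molecule becomes another, none larger than 26 non-hydrogen atoms, the corrections centre on a median of 0.0 kcal/mol, with four in five between -0.9 kcal/mol and +1.8 kcal/mol; for a step whose class is not counted, that gives: the electronic reaction energy as it stands, margin 1.8 kcal/mol. In this one class 127 steps are counted: median correction +1.8 kcal/mol, four fifths of them between +1.6 kcal/mol and +2.3 kcal/mol; this step lies inside that range. On a further step of the class the estimate of the reaction energy with zero-point energy is its electronic reaction energy plus 1.8 kcal/mol, give or take 0.5 kcal/mol, as far as that range reaches from the median; a margin here is on the correction alone, not on the reaction energy's own accuracy. This step by the coarser rule: -26.6 kcal/mol unchanged, against -24.8 kcal/mol from the calculation, a gap of 1.8 kcal/mol, inside that rule's margin of 1.8 kcal/mol. With the class's median, -26.6 kcal/mol plus 1.8 kcal/mol, the estimate for this step, -24.8 kcal/mol, meets the computed value to the tenth; of the two the class's rule lands nearer.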